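`O=[C:9]1[CH2:1][C@:4](c2ccccn2)(C(F)(F)F)[O:3]1`

The bonds to read are C1-C9 and C4-O3, in this reaction: `O=[C:9]1[CH2:1][C@:4](c2ccccn2)(C(F)(F)F)[O:3]1>>O=[C:9]=[O:3].FC(F)(F)[C:4](c1ccccn1)=[CH2:1]`. The step drawn here, read from left to right, is a loss of carbon dioxide from a beta-lactone ([2+2] cycloreversion to an alkene).

The starting material, `O=[C:9]1[CH2:1][C@:4](c2ccccn2)(C(F)(F)F)[O:3]1`, is a four-membered ring of C9, C1, C4 and O3. C9 is the carbonyl carbon of the lactone: it bears an exocyclic oxygen by a double bond, and it is joined to the ring oxygen O3 and to C1. C1 is a methylene carbon with two hydrogens, bonded to C9 and to C4. C4 is the substituted ring carbon and a stereocentre as drawn: its four partners are C1, O3, a trifluoromethyl group and a pyridine ring, attached through the ring carbon next to the pyridine nitrogen. Two bonds break, C1-C9 and C4-O3, and the ring opens into two molecules. C9 and O3 end up in `O=[C:9]=[O:3]`, where O3-C9 rises to a double bond and C9 has two double bonds to oxygen. C1 and C4 end up in `[CH2:1]=[C:4](c1ccccn1)C(F)(F)F`, where C1-C4 rises to a double bond. C1 becomes the methylene end of that alkene. C4 becomes its other alkene carbon, with three partners: C1, the trifluoromethyl group and the pyridine ring. Neither product has a stereocentre.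

One level serves throughout, B3LYP-D3(BJ)/def2-SVP, and the energies are electronic; barriers are heights above the reactant at its lowest located minimum; the geometries are those optimised in the gas phase, and a solvent model enters by single-point energies on them. This step has a barrier of 38.6 kcal/mol in the gas phase and one of 35.5 kcal/mol in a conductor-like polarizable continuum model of acetonitrile: the change of medium shifts the barrier by -3.1 kcal/mol. In the class as counted, 172 steps, the same change of medium shifts the barrier by -4.1 kcal/mol in the median, and by -6.8 kcal/mol to -0.6 kcal/mol in eight of ten; this step, itself counted, lies within that span. For a further step that belongs to this class, to get the barrier in the conductor-like model of acetonitrile, take 4.1 kcal/mol off the one in the gas phase; the margin on that is 3.5 kcal/mol (so far does the span reach from its median); the margin is as wide as the shift scatters in the class and says nothing of a model's accuracy; more than half of the median shift is margin here (3.5 kcal/mol of 4.1 kcal/mol): the direction carries to a further step, the size much less so. On the present step 38.6 kcal/mol less 4.1 kcal/mol comes out at 34.5 kcal/mol; the calculation in the conductor-like model of acetonitrile gives 35.5 kcal/mol, so that 1.0 kcal/mol lies between the two, inside the margin; with nothing taken off the gap would be 3.1 kcal/mol. This step's gas-phase barrier is better taken from ωB97M-V/def2-TZVP, which on the same geometries gives 47.1 kcal/mol.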